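`CC(=O)[CH:1]=[N+:5]=[N-:4].C[C:7]#[C:9]C=O`

How high is the barrier of the step below, and which number does "the barrier" denote? The carbon C1 carries a hydrogen and an acetyl group and is bonded to N5, and N5 is bonded to the terminal nitrogen N4. In the alkyne, C7 carries a methyl group and C9 carries a formyl group. The reaction as drawn is `CC(=O)[CH:1]=[N+:5]=[N-:4].C[C:7]#[C:9]C=O>>CC(=O)[C@@H:1]1[N:5]=[N:4][C:9](C=O)=[C:7]1C`. The step drawn here, read from left to right, is a 1,3-dipolar cycloaddition of a diazo compound to an alkyne. Two bonds form, C1-C7 and N4-C9, while C1-N5 drops to a single bond and C7-C9 drops to a double bond. The product holds a ring of five atoms: C1, N5, N4, C9 and C7. The acetyl group stays on C1, and the formyl group stays on C9.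

How high is the saddle point between these two ends? Does that number stay put when the kind of energy changes? And what happens to it under another level of theory or another medium?

Unless something else is named, barriers are counted from the separated molecules and given in electronic energy, in the gas phase, at ωB97M-V/def2-TZVP//B3LYP-D3(BJ)/def2-SVP. For this saddle point the calculation gives a 15.9 kcal/mol barrier at ωB97M-V/def2-TZVP//B3LYP-D3(BJ)/def2-SVP in the gas phase, in electronic energy, above the separated molecules.

Going through the kinds of energy in turn, the saddle point first shows a 17.2 kcal/mol barrier at ωB97M-V/def2-TZVP//B3LYP-D3(BJ)/def2-SVP in the gas phase, in electronic energy with zero-point energy, above the separated molecules. Next the same saddle point shows a 16.5 kcal/mol barrier at ωB97M-V/def2-TZVP//B3LYP-D3(BJ)/def2-SVP in the gas phase, in enthalpy, above the separated molecules. Then comes a 30.3 kcal/mol barrier at ωB97M-V/def2-TZVP//B3LYP-D3(BJ)/def2-SVP in the gas phase, in free energy (harmonic, 1 atm), above the separated molecules. The treatment of low modes after Grimme gives each vibration an entropy between that of a harmonic oscillator and that of a free rotor, the closer to the rotor the softer the vibration, while zero-point energy and enthalpy stay harmonic. That treatment yields a 30.5 kcal/mol barrier at ωB97M-V/def2-TZVP//B3LYP-D3(BJ)/def2-SVP in the gas phase, in free energy (low modes after Grimme, 1 atm), above the separated molecules. The other standard state gives a 28.4 kcal/mol barrier at ωB97M-V/def2-TZVP//B3LYP-D3(BJ)/def2-SVP in the gas phase, in free energy (harmonic, 1 M), above the separated molecules and, with the low modes treated in the same way, a 28.6 kcal/mol barrier at ωB97M-V/def2-TZVP//B3LYP-D3(BJ)/def2-SVP in the gas phase, in free energy (low modes after Grimme, 1 M), above the separated molecules.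

Now the level of theory, on unchanged geometries. With the saddle point and the minima on both sides kept as optimised at B3LYP-D3(BJ)/def2-SVP, the barrier in electronic energy above the separated molecules in the gas phase comes to 12.3 kcal/mol at B3LYP-D3(BJ)/def2-SVP, 10.7 kcal/mol at B3LYP-D3(BJ)/6-31G(d), 15.1 kcal/mol at B3LYP-D3(BJ)/def2-TZVP, 11.2 kcal/mol at PBE0-D3(BJ)/def2-SVP and 15.9 kcal/mol at ωB97M-V/def2-TZVP. The comparison with the level of the geometry runs through each of the others. With B3LYP-D3(BJ)/def2-SVP as the reference, B3LYP-D3(BJ)/6-31G(d)//B3LYP-D3(BJ)/def2-SVP gives a barrier, counted from the separated molecules, that is 1.6 kcal/mol lower, in electronic energy in the gas phase. Next, with B3LYP-D3(BJ)/def2-SVP as the reference, B3LYP-D3(BJ)/def2-TZVP//B3LYP-D3(BJ)/def2-SVP gives a barrier, counted from the separated molecules, that is 2.8 kcal/mol higher, in electronic energy in the gas phase. Finally, with B3LYP-D3(BJ)/def2-SVP as the reference, PBE0-D3(BJ)/def2-SVP//B3LYP-D3(BJ)/def2-SVP gives a barrier, counted from the separated molecules, that is 1.1 kcal/mol lower, in electronic energy in the gas phase.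

The medium enters at the end. At B3LYP-D3(BJ)/def2-SVP, in electronic energy, a conductor-like polarizable continuum model of acetonitrile in place of the gas phase raises the barrier, counted from the separated molecules, by 1.8 kcal/mol. Also, at B3LYP-D3(BJ)/def2-SVP, in electronic energy, the SMD (solvation model based on density) continuum model of acetonitrile in place of the gas phase raises the barrier, counted from the separated molecules, by 1.6 kcal/mol. For the other solvent, at B3LYP-D3(BJ)/def2-SVP, in electronic energy, the SMD (solvation model based on density) continuum model of toluene in place of the gas phase raises the barrier, counted from the separated molecules, by 1.4 kcal/mol.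

Where does the step lead? The step has a -35.4 kcal/mol reaction energy at B3LYP-D3(BJ)/def2-SVP in the gas phase, in electronic energy, between the minima at the two ends of the path. The calculation also finds a -40.4 kcal/mol reaction energy at ωB97M-V/def2-TZVP//B3LYP-D3(BJ)/def2-SVP in the gas phase, in electronic energy, between the minima at the two ends of the path.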